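I start with the drawing: `c1c(C(N[CH:1]c2ccccc2)=O)nc2c(n1)c(=O)[nH]c(n2)N.c1c(cccc1)S(=O)(=O)[CH:5]=[CH2:6]>>c1ccc(cc1)S(=O)([CH:5][CH2:6][C@H:1](c1ccccc1)NC(=O)c1nc2c(c(=O)[nH]c(N)n2)nc1)=O`. C1 is the radical carbon, and it bears a phenyl ring and the amide nitrogen. C5 bears the sulfonyl group with its phenyl ring. C6 is the methylene end of the alkene. In kind, the step is an attack of a carbon radical on an alkene that bears an acceptor group. One bond forms, C1-C6. No bond breaks. C6-C5 turns into a single bond, and the radical carbon in the product is C5, next to the sulfonyl group.

What would the structures lead one to expect? The forecaster reasoned that the phenyl ring would delocalise the radical at C1. It thought that the amide carbonyl would weaken the help of the nitrogen lone pair. The forecaster judged the radical stabilised and fairly nucleophilic. It reasoned that polar matching with the electron-poor alkene should lower the barrier. The forecaster expected the addition to sacrifice the benzylic delocalisation. It expected a step only moderately exothermic, and that should keep the barrier above that of a simple alkyl radical. It expected an early to middling transition state with a long forming bond. It reasoned that the stabilised radical should give a bond a little shorter than a very reactive radical would.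

Now the geometry. I begin with the alkene bond: C6-C5 at 1.32 Å in the path's first minimum. Next I write down the two bonds that change: C1-C6 at 2.09 Å at the transition state and C6-C5 at 1.37 Å in the transition structure. The forecast of 2.27 Å for C1-C6 ended up 0.18 Å too long. For the other side I note a C1-C6 distance of 1.56 Å in the path's last minimum and C6-C5 at 1.48 Å at the product end.

I turn to energies: the measure is gas-phase electronic energy, from the two partners' complex. The source of both geometries and energies is OrbMol v2 (a neural network potential). I commit to the height: this step has a barrier that comes to 11.9 kcal/mol. The blind guess of 11.0 kcal/mol for the barrier came out 0.9 kcal/mol too low. Then comes a -3.7 kcal/mol reaction energy between the minima at either end. One arrangement and conformer of the partners was followed, and a lower one may exist. The potential imitates ωB97M-V/def2-TZVPD.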